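Bonds to make and break in `C1CCC([C@H:4]2O[CH2:8][CH:2]=[CH:1]2)C1>>C1CCC([c:4]2o[cH:8][cH:2][cH:1]2)C1.[H][H]`: H4-H8 forms, H4-C4 breaks, C8-H8 breaks. As drawn, from left to right, this step is a loss of dihydrogen from a five-membered ring (a 1,4-elimination across the ring).

Notes to self on the reactant, `[CH:2]1=[CH:1][C@@H:4](C2CCCC2)O[CH2:8]1`: it is a dihydrofuran with a cyclopentyl group on one of the two carbons next to the oxygen. Walking the ring by labels gives C4, then C1, C2 and C8, then the unlabelled ring oxygen, which closes back to C4. That makes five ring atoms. C1 and C2 each carry one hydrogen and share the ring's only double bond. C4 and C8 are the two saturated ring carbons, and the oxygen links them.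

C4 is the stereocentre: it bears H4, the cyclopentyl group, the oxygen and C1. C8 is a methylene carbon: it bears H8, a second hydrogen that stays, the oxygen and C2. The two hydrogens that leave therefore stand on different ring carbons, one on each side of the oxygen, and neither stands on the double bond.

Three ring bonds change order in the same step: C4-C1 rises to a double bond, C2-C8 rises to a double bond, and C1-C2 drops to a single bond. The cyclopentyl group and the oxygen take no part in any of the listed bond changes.

Two species come out. One is dihydrogen, made of H4 and H8. The other is the furan `[cH:2]1[cH:8]o[c:4](C2CCCC2)[cH:1]1`, which is new in having two ring double bonds; C4 now bears no hydrogen and is no longer a stereocentre, and C8 bears one hydrogen.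

In this class one molecule passes through the saddle point; level, geometries and harmonic frequencies: B3LYP-D3(BJ)/def2-SVP; an ideal gas, 298.15 K, 1 atm; barriers count from the reactant at its lowest located minimum. The Gibbs free energy of activation is the electronic barrier plus the changes in zero-point energy and thermal enthalpy, plus the entropy term, which is minus the temperature times the change in entropy. A correction of -4.8 kcal/mol leads from 51.2 kcal/mol in electronic energy to 46.4 kcal/mol in free energy. 159 reactions of the class are counted: their median correction is -4.1 kcal/mol, and four of five run from -4.8 kcal/mol to -3.7 kcal/mol; here it lies at the lower end of that range. What to try on a further reaction of the class: take off 4.1 kcal/mol, allow a margin of 0.7 kcal/mol; at least four cases in five stayed inside that. 51.2 kcal/mol less 4.1 kcal/mol leaves 47.1 kcal/mol; computed: 46.4 kcal/mol; the gap, 0.7 kcal/mol, lies inside the margin.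

How often such an estimate holds was counted on some computed cases of the class; for further cases it may hold less often.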